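The drawing comes before any number: `N#CC/[CH:4]=[S+:2]/[O-:6].CC[C:5]#[C:7]C(=O)OC>>CC[C:5]1=[C:7](C(=O)OC)[C@H:4](CC#N)[S:2][O:6]1`. What sits on the reacting atoms? C4 carries one hydrogen and a methylene group bearing the cyano group, and it is doubly bonded to S2. S2 holds the formal positive charge, and O6, attached to S2, holds the formal negative charge. In the other molecule, C5 carries the ethyl group and C7 carries the methyl ester group.

As drawn, from left to right, this step is a 1,3-dipolar cycloaddition of a sulfine (a thiocarbonyl oxide) to an alkyne.

What must change can also be read off the drawing. C4-C7 forms and O6-C5 forms. C4-S2 drops to a single bond. C7-C5 is drawn triple on the left and double on the right. Going round the product, the ring runs through C4, S2, O6, C5 and C7, so it has five members. At the saddle point the reacting atoms form a ring of five atoms. That saddle point and the minima on both sides were optimised at B3LYP-D3(BJ)/def2-SVP. Every other level here is a single point on those structures.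

What still has to be known? A barrier here is always a barrier at a named level, so two questions stand open: what does each other level do to the number, and what is the number at each of them? Barriers are counted from the separated molecules; unless something else is named they are given in electronic energy, in the gas phase, at B3LYP-D3(BJ)/def2-SVP.

Take the shifts before the heights. Which way does the number shift, and by how much? Set against B3LYP-D3(BJ)/def2-SVP, B3LYP/6-31G(d)//B3LYP-D3(BJ)/def2-SVP raises the barrier, counted from the separated molecules, by 9.6 kcal/mol, both in electronic energy in the gas phase. The same question comes next. Set against B3LYP-D3(BJ)/def2-SVP, M06-2X/6-31G(d)//B3LYP-D3(BJ)/def2-SVP raises the barrier, counted from the separated molecules, by 4.0 kcal/mol, both in electronic energy in the gas phase. And again? Set against B3LYP-D3(BJ)/def2-SVP, M06-2X/def2-TZVP//B3LYP-D3(BJ)/def2-SVP raises the barrier, counted from the separated molecules, by 11.7 kcal/mol, both in electronic energy in the gas phase. One more step along the list of names brings the fourth shift. Set against B3LYP-D3(BJ)/def2-SVP, PBE0-D3(BJ)/def2-SVP//B3LYP-D3(BJ)/def2-SVP moves the barrier, counted from the separated molecules, by 0.2 kcal/mol, which counts as about the same, both in electronic energy in the gas phase. The fifth shift remains. Set against B3LYP-D3(BJ)/def2-SVP, ωB97M-V/def2-TZVP//B3LYP-D3(BJ)/def2-SVP raises the barrier, counted from the separated molecules, by 10.9 kcal/mol, both in electronic energy in the gas phase.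

The shifts give differences, and the heights themselves are still open. Starting from the geometry's own level and keeping the same sequence, the barrier in electronic energy above the separated molecules in the gas phase, always with the saddle point and the minima on both sides as optimised at B3LYP-D3(BJ)/def2-SVP, comes to 3.3 kcal/mol at B3LYP-D3(BJ)/def2-SVP, 12.8 kcal/mol at B3LYP/6-31G(d), 7.2 kcal/mol at M06-2X/6-31G(d), 14.9 kcal/mol at M06-2X/def2-TZVP, 3.1 kcal/mol at PBE0-D3(BJ)/def2-SVP and 14.1 kcal/mol at ωB97M-V/def2-TZVP.

One question remains: what separates the two sides of the reaction, the open molecules on the left and the closed ring on the right? The sequence opens with a -79.5 kcal/mol reaction energy in electronic energy between the separate, relaxed molecules of the two sides at B3LYP-D3(BJ)/def2-SVP in the gas phase. Next stand a -65.9 kcal/mol reaction energy in electronic energy between the separate, relaxed molecules of the two sides at B3LYP/6-31G(d)//B3LYP-D3(BJ)/def2-SVP in the gas phase and a -82.7 kcal/mol reaction energy in electronic energy between the separate, relaxed molecules of the two sides at M06-2X/6-31G(d)//B3LYP-D3(BJ)/def2-SVP in the gas phase. Then come a -65.1 kcal/mol reaction energy in electronic energy between the separate, relaxed molecules of the two sides at M06-2X/def2-TZVP//B3LYP-D3(BJ)/def2-SVP in the gas phase and a -86.4 kcal/mol reaction energy in electronic energy between the separate, relaxed molecules of the two sides at PBE0-D3(BJ)/def2-SVP//B3LYP-D3(BJ)/def2-SVP in the gas phase. The sequence ends with a -65.9 kcal/mol reaction energy in electronic energy between the separate, relaxed molecules of the two sides at ωB97M-V/def2-TZVP//B3LYP-D3(BJ)/def2-SVP in the gas phase.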